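`C[S@@+:7]([CH2:9][CH:5]=[CH2:1])[CH-:2]C#N`

S7 carries a formal plus charge and a methyl group, and C2 right next to it carries a formal minus charge, one hydrogen and the cyano group: that is the left side of `C[S@@+:7]([CH2:9][CH:5]=[CH2:1])[CH-:2]C#N>>C[S:7][C@H:2](C#N)[CH2:1][CH:5]=[CH2:9]`. As drawn, from left to right, this step is a [2,3]-sigmatropic rearrangement of an allylic sulfonium or ammonium ylide.

The reactant is a sulfonium ylide, neutral overall, with the plus on S7 and the minus on the directly bonded C2. Three carbons are attached to S7: the methyl carbon, C2 and C9. C9 is a methylene carbon and the start of the allyl chain. It is bonded to C5, which bears one hydrogen, and C5 is double-bonded to the terminal methylene carbon C1. With three different carbon groups and a lone pair, S7 is a stereocentre as drawn. C1 and C2 share no bond in the reactant; they are the two ends of the five-atom chain C2, S7, C9, C5, C1.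

One bond forms and one breaks: C1-C2 is the new bond, and C9-S7 breaks. In the same step, C5-C9 rises to a double bond and C1-C5 drops to a single bond.

The product is a neutral open-chain sulfide, free of formal charges. C2 is now a stereocentre as drawn, bearing its hydrogen, the cyano group, the methylthio group and a new allyl group attached through C1, with C9 as the terminal methylene carbon of that group. S7 now has two carbon neighbours, the methyl carbon and C2.

Gas phase, electronic energies, barriers from the reactant at its lowest located minimum; the geometries come from B3LYP-D3(BJ)/def2-SVP. 6.2 kcal/mol at B3LYP/def2-SVP, 5.7 kcal/mol at B3LYP-D3(BJ)/def2-SVP: this step's barrier moves by -0.5 kcal/mol between the two. Over 31 steps of the class, computed alike, that change has a median of -0.6 kcal/mol; its middle eight tenths run from -1.5 kcal/mol to +0.1 kcal/mol: this step lies inside that span. Add the class's median to a barrier at B3LYP/def2-SVP: in eight of ten or more of these steps the sum lay within 0.9 kcal/mol of the barrier at B3LYP-D3(BJ)/def2-SVP; on a next step of the class allow for as much. On this step itself 6.2 kcal/mol with the median added gives 5.6 kcal/mol, 0.1 kcal/mol from the 5.7 kcal/mol at B3LYP-D3(BJ)/def2-SVP: within that allowance; without the median added the miss is 0.5 kcal/mol; this step is one of the 31 steps counted. With the geometries unchanged, a better level, ωB97M-V/def2-TZVP, gives this step a barrier of 14.7 kcal/mol.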